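`Cl[C:9]1=[CH:7][C@H:2](c2ccccc2)[N:8]=[N:5][CH2:6]1>>Cl[C:9](/[CH:7]=[CH:2]\c1ccccc1)=[CH2:6].[N:8]#[N:5]`

`O=C[C:9]1=[CH:7][C@H:2](c2ccccc2)[N:8]=[N:5][CH2:6]1>>O=C[C:9](/[CH:7]=[CH:2]\c1ccccc1)=[CH2:6].[N:8]#[N:5]`

Taken from left to right as drawn, each of the two reactions is a retro-Diels-Alder loss of dinitrogen from a 3,6-dihydropyridazine to a diene.

One group separates the two reactants: the chloro member has a chlorine atom on C9, and the formyl member has a formyl group on that same carbon. Each left-hand side is one molecule, a six-membered ring of four carbon atoms and two adjacent nitrogen atoms. Each right-hand side is two molecules, an open-chain diene and dinitrogen. In both reactions, C2-N8 and C6-N5 break. N5 and N8, joined by a double bond on the left-hand side, are joined by a triple bond in the dinitrogen on the right-hand side. C2-C7 rises to a double bond, C9-C6 rises to a double bond, and C7-C9 drops to a single bond. The changed group stands on C9 on both sides, so it is attached to an atom of two bonds that change. On the left-hand side, C9 is bonded to C6, an atom of a breaking bond, and lies two bonds away from C2, the carbon of the other. On the right-hand side, C9 is an inner carbon of the diene, next to the methylene end C6.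

Two reaction energies within 1.0 kcal/mol of each other are too close to call; otherwise the more negative one is named as the lower; reactants and products keep their gas-phase structures, and the solvent model is applied to these in a single-point calculation; one definition serves both members: right-hand side less left-hand side, taken between the separate, relaxed molecules of the two sides; what is compared throughout is the electronic reaction energy at B3LYP-D3(BJ)/def2-SVP.

In the gas phase the reaction energy of the chloro member is -31.2 kcal/mol and that of the formyl member -30.8 kcal/mol: a difference of 0.4 kcal/mol, too close to call.

The chloro member has a reaction energy of -28.6 kcal/mol in a conductor-like polarizable continuum model of acetonitrile, the formyl member one of -27.4 kcal/mol, so that the chloro member lies 1.2 kcal/mol lower.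

The difference, the formyl member's reaction energy less the chloro member's, is itself a reaction energy: that of a formal exchange, the formyl member's reaction run forwards and the chloro member's run backwards.

As the medium changes, the chloro member's reaction energy shifts by +2.6 kcal/mol, the formyl member's by +3.4 kcal/mol; the difference was +0.4 kcal/mol and becomes +1.2 kcal/mol: a change of 0.8 kcal/mol.

From 253 reactions of this class 315 pairs were formed and counted: the median sizes are 3.2 kcal/mol for the shift of a reaction energy and 0.4 kcal/mol for the change of a difference; in eight pairs out of ten the change stays at 0.8 kcal/mol or less; ranking is possible in the gas phase for 240 pairs: in the conductor-like model of acetonitrile the ranking comes out the same in 221, opposite in 1, too close to call in 18; this pair is one of the pairs counted for the class.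

If a pair is a new one of this class, take the difference in the conductor-like model of acetonitrile to be its value in the gas phase: within 0.8 kcal/mol of that value eight times out of ten; the lower member stays the lower in 221 of 240 pairs that can be ranked; for a single reaction energy the median shift is 3.2 kcal/mol: at least twice a difference's 0.4 kcal/mol; what is measured is the change of medium, not the error of the continuum model.

For this pair the rule is off by 0.8 kcal/mol, a miss within the 0.8 kcal/mol that covers eight pairs in ten; no ranking can be given in the gas phase; in the conductor-like model of acetonitrile the chloro member is the lower.

How often such an estimate holds was counted on some computed cases of the class; for further cases it may hold less often.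

The gas-phase reaction energies are better taken from ωB97M-V/def2-TZVP, which on the same geometries gives -36.2 kcal/mol for the chloro member and -35.9 kcal/mol for the formyl member.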